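`C=[C:1]([CH:6]=O)/[C:4](C)=[C:9](/C)N`

Question: how does the formyl carbon C6 travel from C1 to C9 in `C=[C:1]([CH:6]=O)/[C:4](C)=[C:9](/C)N`, and what does the journey cost?

Read the reactant as drawn. C1 carries a terminal methylene group and the formyl group whose carbon is C6. Its neighbour C4 bears a methyl group and is drawn with a double bond to C9. C9 holds a methyl group and an amino group. In the product `C=[C:1]=[C:4](C)[C@@:9](C)(N)[CH:6]=O` the formyl group sits on C9, which now has four single bonds, to C4, C6, the methyl carbon and the nitrogen. The labelled reaction is `C=[C:1]([CH:6]=O)/[C:4](C)=[C:9](/C)N>>C=[C:1]=[C:4](C)[C@@:9](C)(N)[CH:6]=O`. One bond forms, C9-C6. One bond breaks, C1-C6. C4-C1 rises to a double bond, so the methylene carbon, C1 and C4 become an allene. C4-C9 drops to a single bond. The reacting atoms C1, C4, C9 and C6 make up a ring of four atoms at the transition state.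

The forecaster reasoned from these structures alone. It reasoned that a shift of an acyl group across three carbons through one tight transition state should have a high intrinsic barrier. The forecaster thought that the amino group on C9 would push electron density toward the migrating carbon, and that this push should bring the cost down. It also expected the lost conjugation of the carbonyl group and the new allene to add to the cost. The forecaster mistook C9 for the nucleophilic carbon, which in this enamine is C4, and pictured C9 attacking C6 as the driving event, so it expected the formation of C9-C6 to run ahead of the cleavage of C1-C6. It expected a transition state midway between the two ends. It expected a single continuous passage.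

Now follow the computed path. Two conventions are needed: the level is B3LYP-D3(BJ)/def2-SVP in the gas phase and the energies are given in electronic energy, unless something else is named; a barrier is counted from the minimum at the reactant end of the path. Also, bond orders are Wiberg bond orders in the IAO basis.

The place to look is the top of the profile, where C6 stands between its old partner and its new one: at 59% of the stretch of the path in which the bonds change the electronic energy at B3LYP-D3(BJ)/def2-SVP in the gas phase is 72.6 kcal/mol above the minimum at the reactant end of the path, with C9-C6 at 1.99 Å (bond order 0.45), C1-C6 at 2.00 Å (0.44). The climb amounts to a 72.6 kcal/mol barrier in electronic energy above the minimum at the reactant end of the path at B3LYP-D3(BJ)/def2-SVP in the gas phase. A single-point refinement on the same geometry yields a 73.2 kcal/mol barrier in electronic energy above the minimum at the reactant end of the path at ωB97M-V/def2-TZVP//B3LYP-D3(BJ)/def2-SVP in the gas phase. On the height, the blind forecast of 38.0 kcal/mol for the barrier in electronic energy above the minimum at the reactant end of the path at B3LYP-D3(BJ)/def2-SVP in the gas phase lies 34.6 kcal/mol under the calculated value.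

Where does this summit lie among the bond changes? The blind forecast that the transition state would be central holds: judged by how far the bond changes have come, the transition state is central.

Next, look near the product end of the stretch, at the distance of C6 from each of the two carbons. There, at 97% of the stretch of the path in which the bonds change the electronic energy at B3LYP-D3(BJ)/def2-SVP in the gas phase is 37.6 kcal/mol above the minimum at the reactant end of the path, with C9-C6 at 1.62 Å (bond order 0.86), C1-C6 at 2.43 Å (0.08).

What of the sequence of the two bonds to C6? The blind forecast that C9-C6 would change before C1-C6 along the path has the numbers leaning against it: compared with a full single bond, the bond orders at the summit put the cleavage of C1-C6 slightly ahead, though not by enough on every measure for a firm call. Concerning the overall shape of the profile, the forecast that the path would run in one stage holds: the path runs in one stage.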